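Start at the reactant end of the path and trust only what is drawn: `COC[NH2+:5][BH3-:8].COCC[CH:9]=[O:4]>>COC[NH:5][BH2:8].COCC[CH2:9][OH:4]`. The step drawn here, read from left to right, is a transfer of two hydrogens from an amine borane to a carbonyl group. The amine borane is `COC[NH2+:5][BH3-:8]`. N5 carries H5, a second hydrogen and a methoxymethyl group, and it is bonded to B8, which carries H8 and two further hydrogens. N5 bears a formal positive charge and B8 a formal negative one. The carbonyl partner is `COCC[CH:9]=[O:4]`, with C9 doubly bonded to O4 and two methylene carbons between C9 and a methoxy oxygen. On the right of the arrow, `[BH2:8][NH:5]COC` bears neither charge, and `COCC[CH2:9][OH:4]` has the former H5 on O4 and the former H8 on C9.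

Read off the drawing, two bonds form, H5-O4 and H8-C9. Two bonds break, H5-N5 and B8-H8. C9-O4 drops to a single bond. The drawing fixes which atoms are joined; it gives no distance, no energy and no place for the transition state. Numbers have to come from the calculation, and two conventions go with them. Unless something else is named, an energy here is an electronic energy at B3LYP-D3(BJ)/def2-SVP in the gas phase and a barrier is counted from the complex of the two partners. Also, by bond order is meant the Wiberg bond order in the IAO basis. The path has a single stage.

Begin with H5 and O4, and with H8 and C9: how far apart are they on the climb? 23% into the stretch of the path in which the bonds change, the electronic energy at B3LYP-D3(BJ)/def2-SVP in the gas phase stands at 5.2 kcal/mol above the complex of the two partners; H5-O4 is 1.68 Å long (bond order 0.10), H8-C9 is 1.98 Å long (0.08), H5-N5 is 1.04 Å long (0.79), B8-H8 is 1.23 Å long (0.88).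

Where does the transition state lie? 54% of the stretch of the path in which the bonds change lies before the transition state. Is that place early or late when the bonds are asked? Early or late is judged here by the bond orders: on average the four forming and breaking bonds have come 41% of their way at the transition state (early under 40%, late over 60%), which makes it central; the place on the way, in per cent of the stretch, is a second measure.

Two of the changing bonds end at H5. H5-O4 and H5-N5 are about equally far along at the transition state. Two end at H8. B8-H8 and H8-C9 are about equally far along at the transition state. That leaves the pair that must break, one bond from each of those hydrogens. At the transition state, H5-N5 is less advanced than B8-H8.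

How high is the barrier? The calculation gives a barrier of 10.6 kcal/mol above the complex of the two partners, in electronic energy at B3LYP-D3(BJ)/def2-SVP in the gas phase. Beside it stands a barrier of 14.1 kcal/mol above the complex of the two partners, in electronic energy at ωB97M-V/def2-TZVP//B3LYP-D3(BJ)/def2-SVP in the gas phase.

Back to H5 and H8: how long are their four bonds at the top of that barrier? 54% into the stretch of the path in which the bonds change, the electronic energy at B3LYP-D3(BJ)/def2-SVP in the gas phase stands at 10.6 kcal/mol above the complex of the two partners; H5-O4 is 1.38 Å long (bond order 0.29), H8-C9 is 1.36 Å long (0.45), H5-N5 is 1.15 Å long (0.59), B8-H8 is 1.39 Å long (0.48).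

The point at 54% of that stretch is not the path's end: its energy stands 28.9 kcal/mol above the minimum at the product end of the path. The step has a reaction energy that comes to -18.3 kcal/mol between the minima at the two ends of the path, in electronic energy at B3LYP-D3(BJ)/def2-SVP in the gas phase.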